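Which groups sit on the reacting atoms of `O=[C:5]([N:6]=[N+:1]=[N-:3])[CH2:2]CC(F)(F)F>>[N:3]#[N:1].O=[C:5]=[N:6][CH2:2]CC(F)(F)F`? C5 is a carbonyl carbon: it carries the oxygen by a double bond, and its two further neighbours are C2 and N6. C2 is a methylene carbon with two hydrogens. Its remaining neighbour is a second methylene, and that methylene bears the trifluoromethyl group. N6 carries no hydrogen. It is bonded to C5 and stands at one end of a chain of three nitrogens, N6, N1 and N3. As drawn, N1 has a formal positive charge and N3 a formal negative charge.

What are the molecules at the two ends? The reactant, `[N-:3]=[N+:1]=[N:6][C:5](=O)[CH2:2]CC(F)(F)F`, is an acyl azide whose acyl chain ends in the trifluoromethyl group. The products are a molecule of nitrogen, `[N:3]#[N:1]`, and an isocyanate, `O=C=NCCC(F)(F)F`. All four carbons of the reactant stay in the isocyanate, and the two nitrogen atoms N1 and N3 end up in a molecule of their own.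

As drawn, from left to right, this step is a Curtius rearrangement.

Which bonds break? There are two. C2-C5 breaks, which takes the methylene carbon off the carbonyl carbon. N6-N1 breaks, which cuts the nitrogen chain between its first and second atoms as numbered along the chain from C5.

Which bond forms? There is one: C2-N6 forms, a new bond between the methylene carbon and the nitrogen that was bonded to C5. C2 therefore changes its partner from a carbon to a nitrogen, all in the same step.

Which bonds stay but change their order? C5-N6 rises to a double bond, and C5 ends with two double bonds, one to oxygen and one to N6. N1-N3 rises to a triple bond, and the formal charges of the chain are gone from the products.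

What stays as it was? C2 keeps its two hydrogens and its bond to the second methylene, and the trifluoromethyl group stands on that methylene at both ends of the reaction.

Counted from the minimum at the reactant end of the path, the energies are electronic, at B3LYP-D3(BJ)/def2-SVP in the gas phase; how far a bond has come is measured by the share made of its change in Wiberg bond order from end to end of the path. 37.0 kcal/mol is the barrier, -44.5 kcal/mol the reaction energy. The saddle point has C2-N6 at 2.16 Å (bond order 0.17), C2-C5 at 1.60 Å (bond order 0.77) and N6-N1 at 1.84 Å (bond order 0.44). The 165 steps of its class, computed alike, have a median of 35% for how far the three forming and breaking bonds have come at the saddle point, and eight of ten lie between 33% and 36%; here it is 36% on the mean: this step lies at the upper edge of that span. These steps split at their median reaction energy, -47.7 kcal/mol: the more downhill half has its saddle points at a median of 35%, the other half at 35%: in this class the two halves do not part clearly; this step is of the less downhill half. The 87 classes computed alike, cut in three by their median reaction energies: in the most downhill third (-107.9 kcal/mol to -31.5 kcal/mol) the classes' saddle points lie at a median of 27%, in the middle third at 39%, in the third at the uphill end (-9.5 kcal/mol to +39.7 kcal/mol) at 51%; this step's class, at -47.7 kcal/mol, is of the first third; for related steps textbooks know this direction, the more downhill the earlier the saddle point, as the Hammond postulate. On the same geometries the more reliable ωB97M-V/def2-TZVP gives this step a barrier of 28.2 kcal/mol and a reaction energy of -52.2 kcal/mol. At ωB97M-V/def2-TZVP the median reaction energy for this step's class would be about -56 kcal/mol in place of -47.7 kcal/mol.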